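In `CS[C:7](=[S:9])[O:8][CH2:5][CH2:3]C(=O)C(F)(F)F>>CS[C:7]([SH:9])=[O:8].O=C(C(F)(F)F)[CH:3]=[CH2:5]`, the bond to be made is H3-S9, and the bonds to be broken are H3-C3 and C5-O8. The step drawn here, read from left to right, is a Chugaev elimination. The left side is one molecule, `CS[C:7](=[S:9])[O:8][CH2:5][CH2:3]C(=O)C(F)(F)F`, a xanthate ester in which C7 is a thiocarbonyl carbon, double-bonded to S9 and single-bonded to O8. C7 also bears the methylsulfanyl group. O8 is joined to the methylene carbon C5, and C5 to the methylene carbon C3, which holds H3. C3 also bears the trifluoroacetyl group, a ketone carbonyl carrying a trifluoromethyl group. The right side has two molecules. The first, `CS[C:7](=[O:8])[SH:9]`, holds C7, O8, S9 and H3: H3 is now a thiol hydrogen on S9, C7-S9 drops to a single bond and O8-C7 rises to a double bond. The second, `[CH2:5]=[CH:3]C(=O)C(F)(F)F`, is trifluoromethyl vinyl ketone: C3-C5 rises to a double bond, with C5 as its methylene end and C3 as the carbon joined to the carbonyl group. The break at C5-O8 is the one that parts these two molecules. At the transition state the reacting atoms form a ring of six atoms, H3, C3, C5, O8, C7 and S9. That structure is s-cis: the non-reacting carbonyl group on C3 has its oxygen on the same side of its bond to C3 as the forming double bond C3-C5. The class is one in which one molecule becomes two; both reaction energies are differences between the separate, relaxed molecules of the two sides, product side less reactant side; the level is B3LYP-D3(BJ)/def2-SVP in the gas phase, for geometries and harmonic frequencies too. In electronic energy the reaction energy is 13.6 kcal/mol, with zero-point energy 8.7 kcal/mol: this step's correction comes to -4.9 kcal/mol. Every vibration keeps some energy even at absolute zero, its zero-point energy; two molecules made from one have fewer vibrations together than the one had. Leaving the class aside and counting all 8,144 computed steps in which one molecule becomes two, none larger than 24 non-hydrogen atoms, the corrections have their median at -3.8 kcal/mol; -5.0 kcal/mol to -2.4 kcal/mol holds four in five; a step of an unknown class can go by this: take 3.8 kcal/mol off its electronic reaction energy, give or take 1.4 kcal/mol. The 152 steps counted for this class have their median correction at -5.0 kcal/mol, and four in five of the corrections lie between -5.5 kcal/mol and -4.5 kcal/mol; the step told here stands inside that range. For a further step of the class: take 5.0 kcal/mol off its electronic reaction energy to obtain the one with zero-point energy; margin 0.5 kcal/mol (how far that range reaches from its median); the two margins come from how far the corrections scatter; the error of the level itself is in neither. On this step, by the count of molecules alone, 13.6 kcal/mol less 3.8 kcal/mol gives 9.8 kcal/mol, 1.1 kcal/mol from the computed 8.7 kcal/mol: inside the count's margin of 1.4 kcal/mol. Worked with the class's median, 13.6 kcal/mol less 5.0 kcal/mol comes to 8.6 kcal/mol, 0.1 kcal/mol from the computed 8.7 kcal/mol, inside the class's margin of 0.5 kcal/mol; of the two the class's rule lands nearer.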